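`C/[N:7]=[CH:4]/C.C[CH2:1][O:6]N`

Take the ring of four atoms that the reacting atoms form at the saddle point: C1, O6, C4 and N7. Which reaction does it belong to? Here it is as drawn: `C/[N:7]=[CH:4]/C.C[CH2:1][O:6]N>>C[N:7]([CH:4](C)[O:6]N)[CH2:1]C`. Sorted by what happens to the bonds, this step stands with steps that start from two molecules, from a public data set, recomputed at one level, in which likewise a carbon-nitrogen bond forms, a carbon-oxygen bond forms, a carbon-oxygen bond breaks and a carbon-nitrogen double bond becomes a single bond. For the class it counts which bonds change and which of them share an atom, nothing else in the molecules; no member has more than 10 non-hydrogen atoms.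

What are you looking at in the two molecules? On the left stands an imine, `C/[CH:4]=[N:7]/C`. Its double bond joins C4 to N7; C4 carries a methyl group and one hydrogen, and N7 carries a methyl group. Beside it stands `C[CH2:1][O:6]N`, the ethyl ether of hydroxylamine. O6 carries an amino group on one side and an ethyl group on the other, and C1 is the methylene carbon of that ethyl group, bonded to O6.

Which bonds change? You have four to follow. The C1-O6 bond breaks. C1-N7 forms, and O6-C4 forms. C4-N7 drops to a single bond.

And what is new in the product, `C[CH2:1][N:7](C)[CH:4](C)[O:6]N`? N7 now bears three carbons: its methyl group, C1 of the ethyl group, and C4. C4 now bears N7, O6, a methyl group and a hydrogen, and O6 links C4 to the amino group.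

Measured from the separated molecules, the two barriers share one level, B3LYP-D3(BJ)/def2-SVP, which also gave geometries and harmonic frequencies; each gas counts as ideal, 1 atm, 298.15 K; in this class two molecules meet at the saddle point. To the electronic barrier are added the changes in zero-point energy and thermal enthalpy and the entropy term, which is minus the temperature times the change in entropy. For this step the calculation gives 65.4 kcal/mol in electronic energy and 76.9 kcal/mol in free energy: its correction is +11.5 kcal/mol. By itself the entropy term is +12.3 kcal/mol: two molecules that moved freely are one unit at the saddle point, and that motion is now vibration. The class is counted over 65 steps: their median correction is +12.3 kcal/mol, and four in five of them fall between +10.7 kcal/mol and +14.0 kcal/mol; the step told here lies inside that range. For a further step of the class: its electronic barrier plus 12.3 kcal/mol, margin 1.7 kcal/mol: enough in at least four of five counted steps. For this step the sum is 77.7 kcal/mol, the computed barrier 76.9 kcal/mol: a gap of 0.8 kcal/mol, inside the margin. This step's electronic barrier is better taken from ωB97M-V/def2-TZVP, which on the same geometries gives 72.9 kcal/mol.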